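In `C[S:2]Cc1cc(F)cc(F)c1` the sulfur S2 carries a methyl group and a benzylic methylene, and that methylene leads to a phenyl ring with a fluorine atom on each of its two meta positions. In `C[CH2:8][Br:5]` the carbon C8 carries a methyl group and the bromine Br5. As drawn, the reaction is `C[S:2]Cc1cc(F)cc(F)c1.C[CH2:8][Br:5]>>C[S@@+:2](Cc1cc(F)cc(F)c1)[CH2:8]C.[Br-:5]`. The step drawn here, read from left to right, is a bimolecular alkylation of a sulfide by an alkyl halide to a sulfonium salt. The drawn structures call for two changes: a new bond S2-C8 forms, and C8-Br5 breaks. S2 ends with three carbon substituents and a positive charge, and Br5 leaves as bromide.

From these structures, sulfur should be a soft and polarizable partner for a primary bromide. The forecaster reasoned that the two fluorine atoms should draw electron density from the sulfur. It judged that the barrier should resemble those of sulfides with primary bromides and that the weaker donor should nudge it upward. The forecaster expected one stage with one transition state, since the continuum should stabilise the separating charges. The forecaster reasoned that the two bonds would change in a coupled way, with neither clearly preceding the other. The forecaster reasoned that charges arising from neutral partners should shift the transition state past the midpoint. It judged that the polar continuum should keep the separation of charge limited at the saddle, and it concluded that the transition state should be central.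

Barriers are counted from the complex of the two partners; unless something else is named they are given in electronic energy, in a conductor-like polarizable continuum model of acetonitrile, at B3LYP-D3(BJ)/ma-def2-SVP (with p functions on hydrogen); the geometries were optimised in that medium too. The charges are IAO charges and the bond orders are of Wiberg's kind, in the IAO basis.

For the pair S2-C8 and C8-Br5, 3% into the stretch of the path in which the bonds change, the electronic energy at B3LYP-D3(BJ)/ma-def2-SVP (with p functions on hydrogen) in a conductor-like polarizable continuum model of acetonitrile stands at 5.6 kcal/mol above the complex of the two partners; S2-C8 is 2.97 Å long (bond order 0.04), C8-Br5 is 2.12 Å long (0.87). Where does the transition state lie? The transition state lies at 49% of the stretch of the path in which the bonds change. Concerning the shape of the path, the blind forecast that the path would run in one stage holds: the path runs in one stage. The blind forecast that the transition state would be central holds: the two forming and breaking bonds have made 48% of their change in bond order at the transition state, on average: by that measure (under 40% early, over 60% late) it is central; where it lies on the way, in per cent of the stretch, is another measure.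

And in what sequence do S2-C8 and C8-Br5 change? S2-C8 reaches half of its change at 57% of the stretch of the path in which the bonds change; C8-Br5 reaches half of its change at 44% of that stretch. On the sequence of the two bonds, the blind forecast that the two bonds would change together along the path has the numbers leaning against it: they put the breaking of C8-Br5 ahead of the forming of S2-C8, though not by enough on every measure for a firm call.

How high is the saddle? With the single-point energies, the climb comes out as a barrier of 21.3 kcal/mol in electronic energy above the complex of the two partners at ωB97M-V/def2-TZVP//B3LYP-D3(BJ)/ma-def2-SVP (with p functions on hydrogen) in a conductor-like polarizable continuum model of acetonitrile. The geometry's own level has a barrier of 15.7 kcal/mol in electronic energy above the complex of the two partners at B3LYP-D3(BJ)/ma-def2-SVP (with p functions on hydrogen) in a conductor-like polarizable continuum model of acetonitrile. The blind forecast of 23.0 kcal/mol for the barrier in electronic energy above the complex of the two partners at B3LYP-D3(BJ)/ma-def2-SVP (with p functions on hydrogen) in a conductor-like polarizable continuum model of acetonitrile lies 7.3 kcal/mol over the calculated value.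

The next point concerns S2-C8 and C8-Br5 once more: 75% into the stretch of the path in which the bonds change, the electronic energy at B3LYP-D3(BJ)/ma-def2-SVP (with p functions on hydrogen) in a conductor-like polarizable continuum model of acetonitrile stands at 10.6 kcal/mol above the complex of the two partners; S2-C8 is 2.22 Å long (bond order 0.69), C8-Br5 is 2.82 Å long (0.15). At 75% of that stretch the path is not yet at its end: the energy there lies 20.7 kcal/mol above the minimum at the product end of the path. The whole step carries a -10.1 kcal/mol reaction energy in electronic energy between the minima at the two ends of the path at B3LYP-D3(BJ)/ma-def2-SVP (with p functions on hydrogen) in a conductor-like polarizable continuum model of acetonitrile.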